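As someone who would want to make one of these rings, I start with what sits on the reacting atoms. The azide `CS(=O)(=O)[N:7]=[N+:6]=[N-:5]` carries a methanesulfonyl group on N7, while its far end, N5, has no substituent. N6 stands between them. The alkyne `FC(F)(F)OC[C:1]#[CH:9]` has a plain hydrogen on C9, and C1 carries the trifluoromethoxymethyl arm through a methylene link.

The ends of the azide can meet the ends of the alkyne in two ways, and each way closes a five-membered ring. The two products are isomers, with the same atoms and a different placing of the arm. The first way is the substituted carbon at substituted nitrogen path, `CS(=O)(=O)[N:7]=[N+:6]=[N-:5].FC(F)(F)OC[C:1]#[CH:9]>>CS(=O)(=O)[n:7]1[n:6][n:5][cH:9][c:1]1COC(F)(F)F`. Here N7-C1 and N5-C9 form, and the product is `CS(=O)(=O)n1nncc1COC(F)(F)F`, with the sulfonyl group and the arm on neighbouring ring atoms. The second way is the substituted carbon at terminal nitrogen path, `CS(=O)(=O)[N:7]=[N+:6]=[N-:5].FC(F)(F)OC[C:1]#[CH:9]>>CS(=O)(=O)[n:7]1[n:6][n:5][c:1](COC(F)(F)F)[cH:9]1`. Here N7-C9 and N5-C1 form, and the product is `CS(=O)(=O)[n:7]1[cH:9][c:1](COC(F)(F)F)[n:5][n:6]1`, with the arm on the ring carbon bonded to N5. The hydrogen stays on C9 in both products, and N6 gains no new bond to carbon in either.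

The forecaster reasoned that the sulfonyl group would make the azide the partner that accepts electron density from the alkyne. It mistakenly reasoned that the accepting orbital of the azide would have its larger lobe on N7, when in an azide that lobe is on the terminal nitrogen, N5. The donating orbital of the alkyne was expected to have its larger lobe on C9. On the mistaken premise about the azide, matching those two lobes should favour a bond between N7 and C9. The forecaster also thought that C1 with its arm would have trouble reaching N7 past the sulfonyl group. The forecaster expected that the substituted carbon at terminal nitrogen path would have the lower barrier, and it guessed at the size of the gap.

Unless something else is named, barriers are counted from the separated molecules and given in electronic energy, in the gas phase, at ωB97M-V/def2-TZVP//B3LYP-D3(BJ)/def2-SVP. On the order of the two barriers, the blind forecast that the substituted carbon at terminal nitrogen path would have the lower barrier does not hold: the barrier in electronic energy above the separated molecules at ωB97M-V/def2-TZVP//B3LYP-D3(BJ)/def2-SVP in the gas phase on the substituted carbon at substituted nitrogen path, 17.1 kcal/mol, is lower than that on the substituted carbon at terminal nitrogen path, 19.5 kcal/mol. The blind forecast of 2.0 kcal/mol for the gap by which the substituted carbon at terminal nitrogen path would lie below the other, both barriers taken in electronic energy above the separated molecules at ωB97M-V/def2-TZVP//B3LYP-D3(BJ)/def2-SVP in the gas phase, came out 4.4 kcal/mol too large.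

Set side by side, the barrier in electronic energy above the separated molecules at ωB97M-V/def2-TZVP//B3LYP-D3(BJ)/def2-SVP in the gas phase of the substituted carbon at substituted nitrogen path lies 2.4 kcal/mol below that of the substituted carbon at terminal nitrogen path. The substituted carbon at substituted nitrogen path is favoured over the substituted carbon at terminal nitrogen path, of the paths computed.

What do the two transition states look like? The charges are IAO charges and the bond orders are of Wiberg's kind, in the IAO basis, at B3LYP-D3(BJ)/def2-SVP. How far have the new bonds come at the top of each path? The transition state is early in both paths. At the transition state of the substituted carbon at terminal nitrogen path, N7-C9 and N5-C1 are about equally far along, and N5-C9 and N7-C1 are about equally far along at the transition state of the substituted carbon at substituted nitrogen path. The two paths are about the same in the mean share of their change in bond order that the two forming bonds have made, the charge on N5 and the synchronicity, all at the transition state.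

That leaves the atoms where the two paths differ. Start with the nitrogen that carries the sulfonyl group: the charge on N7 at the transition state of the substituted carbon at terminal nitrogen path, -0.43 e, is more positive than that at the transition state of the substituted carbon at substituted nitrogen path, -0.46 e. Then come the two alkyne carbons. The terminal nitrogen path has C9 with a charge of -0.16 e at the transition state of the substituted carbon at terminal nitrogen path and C1 with a charge of -0.08 e. The substituted nitrogen path has C1 with a charge of -0.01 e at the transition state of the substituted carbon at substituted nitrogen path and C9 with a charge of -0.20 e.

Now the product side, where the two isomers stand against each other: the reaction energy in electronic energy between the separate, relaxed molecules of the two sides at ωB97M-V/def2-TZVP//B3LYP-D3(BJ)/def2-SVP in the gas phase on the substituted carbon at substituted nitrogen path, -67.0 kcal/mol, is higher than that on the substituted carbon at terminal nitrogen path, -68.1 kcal/mol.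

One comparison remains, from the method that built the geometries: the barrier in electronic energy above the separated molecules at B3LYP-D3(BJ)/def2-SVP in the gas phase on the substituted carbon at substituted nitrogen path, 8.9 kcal/mol, is lower than that on the substituted carbon at terminal nitrogen path, 13.0 kcal/mol.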